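The step is drawn as `COC(=O)[N:6]=[N+:1]=[N-:4].COC[C:5](C)=[CH2:9]>>COC[C@@:5]1(C)[N:6](C(=O)OC)[N:1]=[N:4][CH2:9]1`. On the azide side, N6 carries the ester group, a methoxycarbonyl unit, while N1 holds the positive formal charge and the terminal N4 the negative one. On the alkene side, C5 bears a methyl group and a methoxymethyl group, and C9 is a methylene end. The step drawn here, read from left to right, is a 1,3-dipolar cycloaddition of an azide to an alkene. Two bonds form, N6-C5 and N4-C9: the nitrogen with the ester group joins the substituted carbon, and the terminal nitrogen joins the methylene end. C5-C9 drops to a single bond, and N6-N1 drops to a single bond. The product is a ring of five atoms in which C5 keeps both of its substituents.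

Three questions are open. How high is the barrier of this step? From which point is it counted? How far does the figure move with the level of theory and with the medium?

What follows is electronic energy at ωB97M-V/def2-TZVP on geometries from B3LYP-D3(BJ)/def2-SVP in the gas phase, with each barrier counted from the separated molecules, wherever nothing else is named. On that convention the step has a 17.8 kcal/mol barrier above the separated molecules, in electronic energy at ωB97M-V/def2-TZVP//B3LYP-D3(BJ)/def2-SVP in the gas phase. The same saddle point then carries a 24.6 kcal/mol barrier above the complex of the two partners, in electronic energy at ωB97M-V/def2-TZVP//B3LYP-D3(BJ)/def2-SVP in the gas phase. How far apart do the two zeros lie? Counted from the complex of the two partners the barrier in electronic energy at B3LYP-D3(BJ)/def2-SVP in the gas phase is 10.2 kcal/mol higher than counted from the separated molecules. The depth of the complex is no sharp number here: in a double-zeta basis close partners borrow each other's basis functions, and that lowers both the complex and the transition state by a few kcal/mol against the separated molecules.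

Now the level of theory, with the geometries held as they are. The barrier in electronic energy above the separated molecules in the gas phase, always with the saddle point and the minima on both sides as optimised at B3LYP-D3(BJ)/def2-SVP, comes to 10.1 kcal/mol at B3LYP-D3(BJ)/def2-SVP, 17.5 kcal/mol at B3LYP/6-31G(d), 10.7 kcal/mol at PBE0-D3(BJ)/def2-SVP, 15.1 kcal/mol at ωB97X-D/def2-SVP and 17.8 kcal/mol at ωB97M-V/def2-TZVP. Against the level that supplied the geometries, in electronic energy in the gas phase, the change from B3LYP-D3(BJ)/def2-SVP to B3LYP/6-31G(d)//B3LYP-D3(BJ)/def2-SVP raises the barrier, counted from the separated molecules, by 7.4 kcal/mol. In a second comparison of this kind, in electronic energy in the gas phase, the change from B3LYP-D3(BJ)/def2-SVP to ωB97X-D/def2-SVP//B3LYP-D3(BJ)/def2-SVP raises the barrier, counted from the separated molecules, by 5.0 kcal/mol. In a third, in electronic energy in the gas phase, the change from B3LYP-D3(BJ)/def2-SVP to PBE0-D3(BJ)/def2-SVP//B3LYP-D3(BJ)/def2-SVP moves the barrier, counted from the separated molecules, by 0.6 kcal/mol: the two values count as about the same.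

Last comes the medium. Going from the gas phase to a conductor-like polarizable continuum model of acetonitrile at B3LYP-D3(BJ)/def2-SVP, in electronic energy, raises the barrier, counted from the separated molecules, by 1.8 kcal/mol. A second comparison keeps the solvent and changes the model: going from the gas phase to the SMD (solvation model based on density) continuum model of acetonitrile at B3LYP-D3(BJ)/def2-SVP, in electronic energy, moves the barrier, counted from the separated molecules, by 0.3 kcal/mol: the two values count as about the same. A third changes the solvent: going from the gas phase to the SMD (solvation model based on density) continuum model of toluene at B3LYP-D3(BJ)/def2-SVP, in electronic energy, moves the barrier, counted from the separated molecules, by 0.4 kcal/mol: the two values count as about the same.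

Where does the step lead? The ring closure has a reaction energy of -22.3 kcal/mol between the minima at the two ends of the path, in electronic energy at B3LYP-D3(BJ)/def2-SVP in the gas phase. The step shows a reaction energy of -27.3 kcal/mol between the minima at the two ends of the path, in electronic energy at ωB97M-V/def2-TZVP//B3LYP-D3(BJ)/def2-SVP in the gas phase.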